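Begin at the reactant end of the path, with both partners exactly as drawn, and read the whole change in one line: `CS(=O)(=O)[N:3]=[N+:4]=[N-:9].CS(=O)(=O)[C:5](C)=[CH2:1]>>CS(=O)(=O)[N:3]1[N:4]=[N:9][CH2:1][C@:5]1(C)S(C)(=O)=O`. As drawn, from left to right, this step is a 1,3-dipolar cycloaddition of an azide to an alkene.

Look at the left side now, and take your time over it. The azide `CS(=O)(=O)[N:3]=[N+:4]=[N-:9]` is a chain of three nitrogens, N3, N4 and N9, and N3 carries a methylsulfonyl group. N4, in the middle of the chain, carries the formal positive charge, and N9, at its end, the formal negative one. Beside it stands the alkene `CS(=O)(=O)[C:5](C)=[CH2:1]`. Its double bond runs from C5, which carries a methyl group and a second methylsulfonyl group, to C1, a methylene end.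

Now you read the right side, `CS(=O)(=O)[N:3]1[N:4]=[N:9][CH2:1][C@:5]1(C)S(C)(=O)=O`. Count the ring: N3, N4, N9, C1 and C5, five atoms. N3 is joined to C5 and N9 is joined to C1, so two bonds form, N3-C5 and N9-C1. N3-N4 drops to a single bond, and C5-C1 drops to a single bond too. In the drawn ring N4 and N9 share a double bond, and both formal charges are gone. C5 keeps its methyl group and its methylsulfonyl group, N3 keeps its own methylsulfonyl group, and you now have the two sulfonyl groups on neighbouring ring atoms.

You need two conventions for the path. Unless something else is named, an energy here is an electronic energy at B3LYP-D3(BJ)/def2-SVP in the gas phase and a barrier is counted from the complex of the two partners. The charges are IAO charges and the bond orders are of Wiberg's kind, in the IAO basis.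

Keep your eye on N3-C5 and N9-C1. Once 2% of the stretch of the path in which the bonds change lies behind, the electronic energy at B3LYP-D3(BJ)/def2-SVP in the gas phase has come to 9.7 kcal/mol above the complex of the two partners; N3-C5 measures 2.47 Å (bond order 0.06), N9-C1 measures 2.57 Å (0.06).

Where does the transition state lie? The transition state is reached at 47% of the stretch of the path in which the bonds change.

How high is the barrier? The calculation gives a 20.2 kcal/mol barrier above the complex of the two partners, in electronic energy at B3LYP-D3(BJ)/def2-SVP in the gas phase, and alongside it stands a 24.5 kcal/mol barrier above the complex of the two partners, in electronic energy at ωB97M-V/def2-TZVP//B3LYP-D3(BJ)/def2-SVP in the gas phase.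

Along the path the bonds change in one stage.

Is this transition state early or late? Judged by how far the bond changes have come at the transition state, 39% on average (under 40% early, over 60% late), the transition state is early; the per cent of the stretch says where it lies on the way, which is another measure.

Look again at N3-C5 and N9-C1 at that saddle point. Once 47% of the stretch of the path in which the bonds change lies behind, the electronic energy at B3LYP-D3(BJ)/def2-SVP in the gas phase has come to 20.2 kcal/mol above the complex of the two partners; N3-C5 measures 2.13 Å (bond order 0.32), N9-C1 measures 2.01 Å (0.45).

At 47% of that stretch the path is not yet at its end: the energy there lies 35.5 kcal/mol above the minimum at the product end of the path. The step carries a reaction energy that comes to -15.3 kcal/mol between the minima at the two ends of the path, in electronic energy at B3LYP-D3(BJ)/def2-SVP in the gas phase.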